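The question is which bonds change in the step `[H]/N=[C:4](/C)[C:9](C)(C)[CH2:6][OH:3]>>C[C:9](C)=[CH2:6].[H]/N=[C:4](/C)[OH:3]`, and what its barrier comes to. In the reactant `[H]/N=[C:4](/C)[C:9](C)(C)[CH2:6][OH:3]`, C4 is the imine carbon: it bears a methyl group and a double bond to nitrogen, and it is bonded to C9. C9 is a quaternary carbon with two methyl groups and no hydrogen, and its fourth bond goes to C6. C6 is a methylene carbon that bears the hydroxyl group through O3. The bonds that change in this step: a carbon-oxygen bond forms, a carbon-carbon bond breaks, a carbon-oxygen bond breaks and a carbon-carbon single bond becomes a double bond; the members of its class, steps that start from one molecule, drawn from two public data sets and recomputed here, share this pattern. Membership goes by the changing bonds and by which of them share an atom, not by what else the molecule bears; the largest member has 10 non-hydrogen atoms. No atom of the reactant carries a formal charge, and one molecule gives two. Along the chain, O3 stands three bonds from C4, with C6 and C9 between them. O3 leaves C6 as C6-O3 breaks, and it binds to C4 as C4-O3 forms. C9-C4 breaks, which parts the imine carbon from the quaternary carbon. At the saddle point the reacting atoms C4, C9, C6 and O3 form a ring of four atoms. The alkene `C[C:9](C)=[CH2:6]` has C9-C6 as its new double bond, with C6 now a methylene end. In `[H]/N=[C:4](/C)[OH:3]`, C4 now bears the hydroxyl group where C9 stood. Geometries from B3LYP-D3(BJ)/def2-SVP; on them electronic energies in the gas phase, barriers from the minimum at the reactant end of the path. 74.3 kcal/mol at B3LYP/def2-SVP, 74.2 kcal/mol at B3LYP-D3(BJ)/def2-SVP: this step's barrier moves by -0.1 kcal/mol between the two. The 343 steps of its class computed alike show -0.1 kcal/mol in the median for that change, eight of ten between -0.8 kcal/mol and +0.4 kcal/mol: this step lies inside that span. A small median move, -0.1 kcal/mol: the allowance is what to mind; for a next step of this class computed alike, add the class's median to its barrier at B3LYP/def2-SVP and allow 0.7 kcal/mol either way for the barrier at B3LYP-D3(BJ)/def2-SVP: in the class itself that held for eight of ten or more of the steps. With nothing added this step's barriers at B3LYP/def2-SVP and at B3LYP-D3(BJ)/def2-SVP lie 0.1 kcal/mol apart; the class's median added gives a sum of 74.2 kcal/mol, 0.0 kcal/mol away: within the allowance. This step is one of the 343 steps counted.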